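`C/[N+:6]([O-:7])=[CH:1]/C1CC1.N#CC[C:5]#[CH:3]>>C[N:6]1[O:7][CH:3]=[C:5](CC#N)[C@@H:1]1C1CC1`

`C/[N+:6]([O-:7])=[CH:1]/C1CC1.FC(F)[C:5]#[CH:3]>>C[N:6]1[O:7][CH:3]=[C:5](C(F)F)[C@@H:1]1C1CC1`

As drawn, from left to right, either reaction is a 1,3-dipolar cycloaddition of a nitrone to an alkyne.

The cyanomethyl member and the difluoromethyl member share one nitrone: N6 carries a methyl group and a formal positive charge, O7 carries a formal negative charge, and C1, double-bonded to N6, carries one hydrogen and a cyclopropyl ring. The other partner in each member is a terminal alkyne, with C3 as the hydrogen-bearing end and C5 as the inner carbon of the triple bond. In both reactions two bonds form, C1-C5 and O7-C3, and none of the drawn bonds breaks. C1-N6 drops to a single bond, and C5-C3, triple in the alkyne, is a double bond in the product. The one change lies in the group on C5, an atom at which a new bond forms. In the cyanomethyl member this group is a methylene carbon bearing a cyano group; in the difluoromethyl member it is a carbon bearing one hydrogen and two fluorines. Each product is a neutral five-membered ring running N6, O7, C3, C5, C1, with the methyl group on N6, the cyclopropyl ring on C1, now a stereocentre, and the varied group on C5.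

The numbers compared are barriers at B3LYP-D3(BJ)/def2-SVP in the gas phase; no lower barrier is named where the two lie within 1.0 kcal/mol; one set of geometries, from B3LYP-D3(BJ)/def2-SVP, serves both kinds of energy, and the harmonic frequencies come from there too; for either member a barrier is the height above the separated molecules; 298.15 K and 1 atm, ideal gas, are the conditions of the free energies; two freely moving molecules have become one body at the saddle point, which trades translation and rotation for vibration, and the free energy counts this trade where the electronic energy does not.

The cyanomethyl member's barrier stands at 5.9 kcal/mol and the difluoromethyl member's at 2.8 kcal/mol in electronic energy: the two lie 3.1 kcal/mol apart, and the difluoromethyl member has the lower barrier.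

In free energy the calculation gives 20.5 kcal/mol for the cyanomethyl member and 17.3 kcal/mol for the difluoromethyl member, a gap of 3.2 kcal/mol with the difluoromethyl member as the lower.

Between electronic energy and free energy the two barriers move by +14.6 kcal/mol (the cyanomethyl member) and +14.5 kcal/mol (the difluoromethyl member); with its sign, as the difluoromethyl member's barrier less the cyanomethyl member's, the gap reads -3.1 kcal/mol and then -3.2 kcal/mol: a move of 0.1 kcal/mol.

Over 264 counted pairs, made of 272 reactions of this class, the median size of a barrier's move is 13.4 kcal/mol, that of a gap's move 0.5 kcal/mol; 0.9 kcal/mol or less holds for eight of ten gaps; among the 181 pairs with a called gap in electronic energy the order is the same in free energy for 162, the other way round for none and too close to call for 19; the count holds this pair too.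

If a further pair of this class is in question, carry the gap over from electronic energy to free energy unchanged and allow 0.9 kcal/mol, which covers eight cases of ten; a barrier by itself moves by 13.4 kcal/mol in the median, at least twice as far as a gap (0.5 kcal/mol); what is counted is how the change of the kind of energy carries through a pair, not the error of the harmonic treatment.

This pair's own move of the gap, 0.1 kcal/mol, lies within the 0.9 kcal/mol of eight in ten; the pair's order holds: the difluoromethyl member has the lower barrier in electronic energy and in free energy.

How often such an estimate holds was counted on some computed cases of the class; for further cases it may hold less often.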